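The question is this: for the step `CO[C:8]1=[C:9](Cl)[C@@H:6]2CC[C@H:3]1[C:4]2=[O:1]>>CO[C:8]1=[CH:3]CC[CH:6]=[C:9]1Cl.[C-:4]#[O+:1]`, how long are the breaking bonds at the transition state, how high is the barrier, and where on the path does the transition state stand?

The forecaster could see the structures, the bonds that change, the level, the medium and what was asked, and it could see no number of the calculation. The structures can be read directly. The reactant `CO[C:8]1=[C:9](Cl)[C@@H:6]2CC[C@H:3]1[C:4]2=[O:1]` has a six-membered ring that holds C3, C8, C9 and C6 along with two methylene groups. The carbonyl carbon C4 carries O1 and bridges C3 and C6. The ring double bond joins C8 and C9, with the methoxy group on C8 and the chlorine on C9. On the right stand the diene `CO[C:8]1=[CH:3]CC[CH:6]=[C:9]1Cl` and carbon monoxide `[C-:4]#[O+:1]`. Comparing the two sides, C6-C4 and C3-C4 break, so C4 and O1 leave as one unit. C6-C9 rises to a double bond, C8-C3 rises to a double bond, and C9-C8 drops to a single bond. The drawn double bond C4-O1 becomes the triple bond of carbon monoxide.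

The step drawn here, read from left to right, is a cheletropic loss of carbon monoxide from a cyclic ketone to a diene.

The forecaster reasoned that release of the bicyclic cage and formation of a very stable diatomic should make the step strongly exergonic. It reasoned that such a fragmentation should have an early transition state with modest stretching of the breaking bonds. An early transition state of this kind should come with a low barrier. The forecaster reasoned that the substituents would make the two cleavages unequal. The methoxy group on C8 was thought to donate into the C9-C8 double bond and to enrich C9. A developing electron deficiency at C6 should then be stabilised by that group. The chlorine on C9 was thought to withdraw inductively and to do little for C3. The forecaster concluded that C6-C4 should run longer than C3-C4 at the transition state and that both should stay short of full separation.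

The calculation takes these questions one at a time, beginning with the geometry. In the optimised reactant the one-atom bridge is held by a C6-C4 distance of 1.54 Å at the reactant end of the path and a C3-C4 distance of 1.55 Å. Then comes the saddle point. On the side of C6 the optimised structure has a C6-C4 distance of 2.03 Å at the transition state. The forecast of 2.15 Å for C6-C4 is 0.12 Å longer than the calculated value and counts as a hit. On the side of C3 the saddle point shows a C3-C4 distance of 2.13 Å. The forecast of 1.95 Å for C3-C4 is 0.18 Å shorter than the calculated value. C6-C4 at the transition state, 2.03 Å, is shorter than C3-C4, 2.13 Å. The forecast that C6-C4 would be the longer of the two does not hold.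

The energy comes next. What follows is free energy (low modes after Grimme, 1 M) at ωB97M-V/def2-TZVP on geometries from B3LYP-D3(BJ)/def2-SVP in the gas phase wherever nothing else is named, with each barrier counted from the minimum at the reactant end of the path. Over the whole step the calculation finds a reaction energy of -3.0 kcal/mol in free energy (low modes after Grimme, 1 M) between the minima at the two ends of the path at ωB97M-V/def2-TZVP//B3LYP-D3(BJ)/def2-SVP in the gas phase. One side question comes before the height itself. Going from the gas phase to a conductor-like polarizable continuum model of acetonitrile at B3LYP-D3(BJ)/def2-SVP, in electronic energy, moves the barrier, counted from the reactant at its lowest located minimum, by 0.3 kcal/mol, which counts as about the same. Going from the gas phase to the SMD (solvation model based on density) continuum model of acetonitrile at B3LYP-D3(BJ)/def2-SVP, in electronic energy, raises the barrier, counted from the reactant at its lowest located minimum, by 1.4 kcal/mol. Two further shifts come next. Going from the gas phase to a conductor-like polarizable continuum model of toluene at B3LYP-D3(BJ)/def2-SVP, in electronic energy, moves the barrier, counted from the reactant at its lowest located minimum, by 0.2 kcal/mol, which counts as about the same. Going from the gas phase to the SMD (solvation model based on density) continuum model of toluene at B3LYP-D3(BJ)/def2-SVP, in electronic energy, raises the barrier, counted from the reactant at its lowest located minimum, by 1.5 kcal/mol. That leaves the height of the saddle point, taken at five levels. With the saddle point and the minima on both sides kept as optimised at B3LYP-D3(BJ)/def2-SVP, the barrier in free energy (low modes after Grimme, 1 M) above the minimum at the reactant end of the path in the gas phase comes to 30.8 kcal/mol at B3LYP-D3(BJ)/def2-SVP, 31.4 kcal/mol at M06-2X/6-311+G(d,p), 35.0 kcal/mol at PBE0-D3(BJ)/def2-TZVP, 38.8 kcal/mol at ωB97X-D/def2-SVP and 34.2 kcal/mol at ωB97M-V/def2-TZVP. The blind forecast of 14.0 kcal/mol for the barrier in free energy (low modes after Grimme, 1 M) above the minimum at the reactant end of the path at ωB97M-V/def2-TZVP//B3LYP-D3(BJ)/def2-SVP in the gas phase lies 20.2 kcal/mol under the calculated value.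

The last question is the look of the transition state. The bond orders are of Wiberg's kind, in the IAO basis and the charges are IAO charges, at B3LYP-D3(BJ)/def2-SVP. Along the path the bonds change in one stage. At the saddle point the bridge shows C6-C4 with a bond order of 0.44 at the transition state and C3-C4 with a bond order of 0.38. Inside the ring, along the chain from C3 through C8 and C9 to C6, the calculation has C8-C3 with a bond order of 1.33, C9-C8 with a bond order of 1.29 and C6-C9 with a bond order of 1.34. The departing unit shows C4-O1 with a bond order of 2.21. For the charge on its carbon the path offers C4 with a charge of 0.40 e at the reactant end of the path and then C4 with a charge of 0.18 e at the transition state. The pair of breaking bonds has a synchronicity of 0.95 at the transition state. C6-C4 has covered 52% of the way to its product bond order at the transition state, and C3-C4 has covered 58% of the way to its product bond order. On average the two breaking bonds stand at 55% of their change in bond order. As to where the saddle point stands on the path, the blind forecast that the transition state would be early does not hold: the transition state is central.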